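The bonds to make and break come first, and I write the reaction down: `C[N:7]([OH:9])[C:6](C/C=C\N)=[CH2:5]>>C/[N+:7]([O-:9])=[C:6](\C/C=C\N)[CH3:5]`. C5-H9 forms. O9-H9 breaks. One hydrogen, H9, moves from the oxygen O9 to the carbon C5. That much I can read straight off the labels.

Now the skeleton. In the reactant N7 carries three groups: a methyl group, the oxygen O9 with its hydrogen, and C6. C6 is double-bonded to C5, a terminal methylene carbon. C6 also carries a side chain: a methylene carbon, then a carbon-carbon double bond, then an amino group. That chain has the same connections on both sides of the arrow, and none of its atoms is labelled. I set it aside.

Next the other side. N7 is double-bonded to C6 and has a formal positive charge. O9 has lost its hydrogen and bears a formal negative charge. C5 is now a methyl carbon. I write down what that means for the heavy atoms. N7-C6 rises to a double bond. C6-C5 drops to a single bond. The atoms O9, N7, C6 and C5 form one chain. H9 travels between the two ends of that chain.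

Three things are open. Where along the path does the transition state lie? Do O9-H9 and C5-H9 change together, or one after the other? How high is the climb? I will take them as the path reaches them.

Before any number I fix the terms. The level is B3LYP-D3(BJ)/def2-SVP in the gas phase and the energies are given in electronic energy, unless something else is named; a barrier is counted from the minimum at the reactant end of the path. By bond order is meant the Wiberg bond order in the IAO basis.

The path is my guide now. I watch H9 between its two neighbours, O9 and C5. At 23% of the stretch of the path in which the bonds change the electronic energy at B3LYP-D3(BJ)/def2-SVP in the gas phase is 10.7 kcal/mol above the minimum at the reactant end of the path, with C5-H9 at 1.85 Å (bond order 0.11), O9-H9 at 1.01 Å (0.75).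

Now I go on up to the top. Where is it? The transition state comes at 59% of the stretch of the path in which the bonds change. Judged by how far the bond changes have come, the transition state is central.

There I look at the same two bonds again. At 59% of the stretch of the path in which the bonds change the electronic energy at B3LYP-D3(BJ)/def2-SVP in the gas phase is 23.4 kcal/mol above the minimum at the reactant end of the path, with C5-H9 at 1.44 Å (bond order 0.45), O9-H9 at 1.27 Å (0.43).

Now the second question, on the two bonds to H9. At the transition state, O9-H9 and C5-H9 are about equally far along. Taking each bond alone, O9-H9 is half changed at 59% of the stretch of the path in which the bonds change, and C5-H9 is half changed at 60% of that stretch. I add the shape of the whole change. Along the path the bonds change in one stage.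

Now the height. The climb comes out as a barrier of 23.4 kcal/mol in electronic energy above the minimum at the reactant end of the path at B3LYP-D3(BJ)/def2-SVP in the gas phase. Beside it stands a barrier of 26.6 kcal/mol in electronic energy above the minimum at the reactant end of the path at ωB97M-V/def2-TZVP//B3LYP-D3(BJ)/def2-SVP in the gas phase.

Past the top I look at H9 again, and at 97% of the stretch of the path in which the bonds change the electronic energy at B3LYP-D3(BJ)/def2-SVP in the gas phase is 1.6 kcal/mol above the minimum at the reactant end of the path, with C5-H9 at 1.11 Å (bond order 0.88), O9-H9 at 1.89 Å (0.06). At 97% of that stretch the path is not yet at its end: the energy there lies 11.4 kcal/mol above the minimum at the product end of the path. The calculation gives a -9.8 kcal/mol reaction energy in electronic energy between the minima at the two ends of the path at B3LYP-D3(BJ)/def2-SVP in the gas phase.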